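I begin with what the forecaster had. The forecaster could see the structures, which bonds change, the level and the medium. It could see no number from the calculation. I put the reaction down as drawn: `[H]/N=[C:6](\[O:3]C)[CH:8]=[CH2:9]>>C[O:3][CH2:9][CH:8]=[C:6]=N`.

I read the left side. C6 carries the methoxy oxygen O3, a double bond to nitrogen and the vinyl carbon C8. C8 is double-bonded to the terminal carbon C9. Now the right side. O3 is bonded to C9. C6 stands between two double bonds, one to C8 and one to nitrogen. So C9-O3 forms and C6-O3 breaks. C8-C9 drops to a single bond. C6-C8 rises to a double bond. One bond forms and one breaks, both at O3. That much is plain from the drawing.

I follow the forecaster's line now, before any number. The forecaster reasoned that this was a shift of an alkoxy group across a three-carbon frame. The forecaster pictured a ring of four atoms, built from O3, C6, C8 and C9. The oxygen would bridge the two end carbons. The forecaster argued that such a shift would be costly. Good overlap with both carbons at once should be hard for the oxygen to keep. A concerted path of this kind should be electronically disfavoured. A lone pair on the oxygen might take over part of the bonding, but oxygen should manage that only partially.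

Two aids were expected to soften the cost. The imine nitrogen should help a little with its lone pair. The forming cumulene should serve as a reasonable electron sink. The forecaster concluded that these aids would keep the barrier at the lower edge of what such a shift costs.

Then the shape of the saddle point. The forecaster reasoned that the product would be less stable than the conjugated reactant. The step would then be endothermic. The forecaster expected that cost to push the two carbon-oxygen distances toward equality. The forecaster guessed a length for each of them. The forecaster concluded that the transition state would be central.

I have the forecast straight. Now I open the calculation, and I take the path itself. The path has a single stage.

I go to the lengths next. For the new bond the calculation has C9-O3 measuring 1.40 Å at the product end of the path. Then comes C9-O3 measuring 1.88 Å at the transition state. The forecast of 2.02 Å for C9-O3 was 0.14 Å too long, which counts as a hit.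

I move to the old bond. The optimised structures start from C6-O3 measuring 1.36 Å at the reactant end of the path. Next comes C6-O3 measuring 1.82 Å at the transition state. As to this second distance, the forecast of 2.00 Å for C6-O3 was 0.18 Å too long. Side by side, C9-O3 at the transition state, 1.88 Å, is longer than C6-O3, 1.82 Å.

Distances are one measure. Bond orders are another, and I want them now. For the numbers ahead, charges are IAO charges and bond orders are Wiberg bond orders in the IAO basis, at B3LYP-D3(BJ)/def2-SVP. The two carbon-oxygen contacts show a C9-O3 bond order of 0.50 at the transition state and a C6-O3 bond order of 0.48. The carbon frame shows a C8-C9 bond order of 1.35 and a C6-C8 bond order of 1.36.

Charges come next, each beside its starting value. On C9 I find a charge of -0.26 e on C9 at the reactant end of the path, then a charge of -0.04 e on C9 at the transition state. On O3 I find a charge of -0.34 e on O3 at the reactant end of the path, then a charge of -0.40 e on O3 at the transition state.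

How far have the bonds come? C9-O3 has covered 50% of the way to its product bond order. C6-O3 has covered 54% of the way to its product bond order. The two forming and breaking bonds have made 52% of their change in bond order on average. The calculation also gives a synchronicity of 0.96 at the transition state. That brings me to the place of the saddle point along the path. The blind forecast that the transition state would be central holds: the transition state is central.

One question remains, and it is the height of the climb. I fix the convention now. Energies are given in electronic energy at ωB97M-V/def2-TZVP//B3LYP-D3(BJ)/def2-SVP in the gas phase, unless something else is named, and a barrier is counted from the minimum at the reactant end of the path. For the whole step the calculation gives a 21.2 kcal/mol reaction energy in electronic energy between the minima at the two ends of the path at ωB97M-V/def2-TZVP//B3LYP-D3(BJ)/def2-SVP in the gas phase. The climb comes out as a barrier in electronic energy above the minimum at the reactant end of the path at ωB97M-V/def2-TZVP//B3LYP-D3(BJ)/def2-SVP in the gas phase that comes to 74.4 kcal/mol. The blind forecast of 43.0 kcal/mol for the barrier in electronic energy above the minimum at the reactant end of the path at ωB97M-V/def2-TZVP//B3LYP-D3(BJ)/def2-SVP in the gas phase was 31.4 kcal/mol too low.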